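The ring of atoms in which the bonds change stands at the saddle point of `N[C@@H:6]([OH:7])[CH2:9][OH:4]>>N[C@H:6]([OH:4])[CH2:9][OH:7]`, and its four atoms are C6, O7, C9 and O4. Two carbon-oxygen bonds form and two carbon-oxygen bonds break: this step and the other members of its class, steps that start from one molecule, taken from two public data sets and computed anew, share this pattern of bonds. Membership goes by the changing bonds and by which of them share an atom, not by what else the molecule bears; the largest member has 9 non-hydrogen atoms.

The reactant, `N[C@@H:6]([OH:7])[CH2:9][OH:4]`, is a chain of two carbon atoms, C6 and C9, joined by a single bond. C6 is a stereocentre with four different substituents: the nitrogen of an amino group, one hydrogen, the hydroxyl oxygen O7 and C9. C9 is a methylene carbon and bears two hydrogens and the hydroxyl oxygen O4. Each of the two oxygens carries one hydrogen, and each of the two carbons bears one oxygen. The labels O4 and O7 are what tell these two hydroxyl oxygens apart through the step. At O7, C6-O7 breaks and C9-O7 forms. At O4, C9-O4 breaks and C6-O4 forms. The product, `N[C@H:6]([OH:4])[CH2:9][OH:7]`, has O4 on C6 and O7 on C9. Read with its labels removed, the product is the mirror image of the reactant, the configuration drawn at C6 being the opposite one.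

In this class one molecule passes through the saddle point; level, geometries and harmonic frequencies: B3LYP-D3(BJ)/def2-SVP, gas phase; both barriers count from the minimum at the reactant end of the path. The energy that vibrations keep at absolute zero, the zero-point energy, differs between starting point and saddle point: that difference is added to the electronic barrier. This step's barrier: 83.5 kcal/mol in electronic energy, 79.4 kcal/mol with zero-point energy; the correction is -4.1 kcal/mol. In the 127 steps counted for this class the median correction is -3.4 kcal/mol, four in five from -4.2 kcal/mol to -2.8 kcal/mol; this step's correction lies inside that range. For a further step of the class: its electronic barrier less 3.4 kcal/mol, margin 0.8 kcal/mol: enough in at least four of five counted steps. What the median correction gives here, 80.1 kcal/mol, misses the computed 79.4 kcal/mol by 0.7 kcal/mol: inside the margin.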